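`F[B-:3](F)([CH2:4][CH:8]=[CH2:5])[N+:9](Cc1ccccc1)=[CH2:2]`

Question: how high is the barrier of the step below, and how far does that number differ from level to level on the same structures?

The ring of six atoms in which the bonds change at the saddle point runs through B3, C4, C8, C5, C2 and N9, and these atoms can be traced in the reaction as drawn: `F[B-:3](F)([CH2:4][CH:8]=[CH2:5])[N+:9](Cc1ccccc1)=[CH2:2]>>F[B:3](F)[N:9](Cc1ccccc1)[CH2:2][CH2:5][CH:8]=[CH2:4]`. On the left, B3 carries two fluorines, C4 of the allyl group and N9, while N9 carries the benzyl group and a double bond to C2. Boron has a formal negative charge and nitrogen a formal positive charge; on the right, both charges are gone. C5-C2 forms and C4-B3 breaks in the same step. C8-C4 rises to a double bond, C5-C8 drops to a single bond, and N9-C2 drops to a single bond. At the saddle point, the ring is a chair. As drawn, from left to right, this step is a transfer of the allyl group from boron to the imine carbon within the adduct of an allylborane with an imine, over a ring of six, giving an aminoborane.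

The saddle point and the minima on both sides were optimised at B3LYP-D3(BJ)/def2-SVP, and each further level is a single point on those structures. What does each further level do to the barrier, and what do the barriers and reaction energies come to? Energies are given in electronic energy at B3LYP-D3(BJ)/def2-SVP in the gas phase and a barrier is counted from the reactant at its lowest located minimum, unless something else is named.

The shifts come next, one single point at a time. For the first, going from B3LYP-D3(BJ)/def2-SVP to M06-2X/6-311+G(d,p)//B3LYP-D3(BJ)/def2-SVP, in electronic energy in the gas phase, raises the barrier, counted from the reactant at its lowest located minimum, by 2.9 kcal/mol. For the second, going from B3LYP-D3(BJ)/def2-SVP to PBE0-D3(BJ)/def2-TZVP//B3LYP-D3(BJ)/def2-SVP, in electronic energy in the gas phase, moves the barrier, counted from the reactant at its lowest located minimum, by 1.0 kcal/mol: the two values count as about the same. For the third, going from B3LYP-D3(BJ)/def2-SVP to ωB97X-D/6-311+G(d,p)//B3LYP-D3(BJ)/def2-SVP, in electronic energy in the gas phase, raises the barrier, counted from the reactant at its lowest located minimum, by 3.1 kcal/mol. For the fourth, going from B3LYP-D3(BJ)/def2-SVP to ωB97X-D/def2-SVP//B3LYP-D3(BJ)/def2-SVP, in electronic energy in the gas phase, raises the barrier, counted from the reactant at its lowest located minimum, by 1.6 kcal/mol.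

Now the barriers themselves, in the same order of levels and with the optimisation level at the head. Level after level on the same structures (the saddle point and the minima on both sides, from B3LYP-D3(BJ)/def2-SVP), the barrier in electronic energy above the reactant at its lowest located minimum in the gas phase reads 5.8 kcal/mol at B3LYP-D3(BJ)/def2-SVP, 8.7 kcal/mol at M06-2X/6-311+G(d,p), 4.8 kcal/mol at PBE0-D3(BJ)/def2-TZVP, 8.9 kcal/mol at ωB97X-D/6-311+G(d,p) and 7.4 kcal/mol at ωB97X-D/def2-SVP.

The last question concerns the energy between the two ends of the step. At the head of the list, the calculation gives a reaction energy of -24.5 kcal/mol in electronic energy between the reactant and the product, each at its lowest located minimum at B3LYP-D3(BJ)/def2-SVP in the gas phase. The first single point comes out at a reaction energy of -24.1 kcal/mol in electronic energy between the reactant and the product, each at its lowest located minimum at M06-2X/6-311+G(d,p)//B3LYP-D3(BJ)/def2-SVP in the gas phase. The second yields a reaction energy of -25.8 kcal/mol in electronic energy between the reactant and the product, each at its lowest located minimum at PBE0-D3(BJ)/def2-TZVP//B3LYP-D3(BJ)/def2-SVP in the gas phase. The third has a reaction energy of -25.2 kcal/mol in electronic energy between the reactant and the product, each at its lowest located minimum at ωB97X-D/6-311+G(d,p)//B3LYP-D3(BJ)/def2-SVP in the gas phase. The fourth closes the list with a reaction energy of -27.2 kcal/mol in electronic energy between the reactant and the product, each at its lowest located minimum at ωB97X-D/def2-SVP//B3LYP-D3(BJ)/def2-SVP in the gas phase.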